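In `CC(=O)/[CH:8]=[N+:6](/C)[O-:7].CO[CH:4]=[CH2:3]>>CO[C@@H:4]1[O:7][N:6](C)[C@@H:8](C(C)=O)[CH2:3]1` two bonds have to be made, C8-C3 and O7-C4, and the double bonds C8-N6 and C3-C4 each drop to a single bond. The step drawn here, read from left to right, is a 1,3-dipolar cycloaddition of a nitrone to an alkene. The nitrone is a chain of three atoms, C8, N6 and O7, with a formal positive charge at N6 and a formal negative charge at O7. N6 also bears a methyl group, and C8 bears one hydrogen and an acetyl group. The alkene is a methyl enol ether: C3 is a methylene end, and C4 bears one hydrogen and a methoxy group. At the saddle point the reacting atoms form a ring of five atoms. The transition state is endo, with methoxy as the reference group, and s-trans at the carbonyl group on C8. The product is a neutral five-membered ring. In it C4 bears O7 beside its methoxy group, C3 is a methylene unit between C4 and C8, and C8 bears C3 beside its acetyl group. N6 and O7 carry zero formal charge. C4 and C8 are the two stereocentres of the product as drawn. B3LYP-D3(BJ)/def2-SVP for energies, geometries and harmonic frequencies alike, ideal gases at 298.15 K and 1 atm each; in this class two molecules meet at the saddle point, and barriers count from the separated molecules. The Gibbs free energy of activation is the electronic barrier plus the changes in zero-point energy and thermal enthalpy, plus the entropy term, which is minus the temperature times the change in entropy. This step's barrier: 7.6 kcal/mol in electronic energy, 21.5 kcal/mol in free energy; the correction is +13.9 kcal/mol. At the saddle point the two partners travel and tumble as one body; the free motion that is lost shows in the entropy term, +13.4 kcal/mol by itself. Four in five of 318 counted steps of the class show a correction from +13.6 kcal/mol to +15.5 kcal/mol, median +14.6 kcal/mol; this step's correction lies inside that range. To estimate a further step of this class, add 14.6 kcal/mol to its electronic barrier and expect to be within 1.0 kcal/mol, as for at least four in five counted steps. On this step the rule predicts 22.2 kcal/mol, the calculation finds 21.5 kcal/mol, 0.7 kcal/mol away, inside the margin.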